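Let's begin with the drawing on the board: `C[Si](C)(C)[C:2]1=[CH:9][C:4](C)(C)[S:8][CH:7]=[CH:3]1>>C[Si](C)(C)/[C:2]([CH:9]=[C:4](C)C)=[CH:3]/[CH:7]=[S:8]`. C4 is the saturated ring carbon; it carries two methyl groups and is bonded to S8 and C9. The trimethylsilyl group stands on C2, which is bonded to C9 and C3. The ring of the reactant has six members, one of them sulfur. Reading across the arrow, we see S8-C4 break, and no new pair of atoms is joined. We tick off the rest: S8-C7 rises to a double bond, C4-C9 rises to a double bond and C2-C3 rises to a double bond; C9-C2 drops to a single bond and C3-C7 drops to a single bond.

The step drawn here, read from left to right, is a six-electron ring opening of a 2H-thiopyran, in which the bond from sulfur to the saturated ring carbon breaks, to an open-chain thiocarbonyl compound with a cis middle double bond.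

What should this cost us? The forecaster reasoned that the thiocarbonyl group would decide the matter. It judged the new carbon-sulfur double bond to hold a weak pi bond. It reasoned that the open chain would be a poor trade for the closed ring. The forecaster expected the two methyl groups on C4 to sit better on the alkene of the open chain, and it expected this relief to limit the cost. The opening should therefore lie clearly uphill. The forecaster expected the long, polarizable S8-C4 bond to keep the saddle point from great height, and it expected the cost of the opening to push the barrier up.

Now we want numbers, and first the convention: unless something else is named, barriers are counted from the reactant at its lowest located minimum and given in electronic energy, in the gas phase, at ωB97M-V/def2-TZVP//B3LYP-D3(BJ)/def2-SVP. The climb to the saddle point comes out as a 32.1 kcal/mol barrier at ωB97M-V/def2-TZVP//B3LYP-D3(BJ)/def2-SVP in the gas phase, in electronic energy, above the reactant at its lowest located minimum. The blind forecast of 27.0 kcal/mol for the barrier in electronic energy above the reactant at its lowest located minimum at ωB97M-V/def2-TZVP//B3LYP-D3(BJ)/def2-SVP in the gas phase turned out 5.1 kcal/mol too low.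

The minimum at the reactant end of the path is a starting point of its own, and from it the calculation has a 32.0 kcal/mol barrier at ωB97M-V/def2-TZVP//B3LYP-D3(BJ)/def2-SVP in the gas phase, in electronic energy, above the minimum at the reactant end of the path.

Now we keep the geometries and change the level: the barrier in electronic energy above the reactant at its lowest located minimum in the gas phase, always with the saddle point and the minima on both sides as optimised at B3LYP-D3(BJ)/def2-SVP, comes to 23.7 kcal/mol at B3LYP-D3(BJ)/def2-SVP, 22.8 kcal/mol at B3LYP/6-31G(d), 24.0 kcal/mol at B3LYP-D3(BJ)/def2-TZVP, 29.8 kcal/mol at M06-2X/6-31G(d) and 32.1 kcal/mol at ωB97M-V/def2-TZVP. Against the geometry's own level, in electronic energy in the gas phase, the change from B3LYP-D3(BJ)/def2-SVP to B3LYP/6-31G(d)//B3LYP-D3(BJ)/def2-SVP moves the barrier, counted from the reactant at its lowest located minimum, by 0.9 kcal/mol: the two values count as about the same. Next on the board, in electronic energy in the gas phase, the change from B3LYP-D3(BJ)/def2-SVP to B3LYP-D3(BJ)/def2-TZVP//B3LYP-D3(BJ)/def2-SVP moves the barrier, counted from the reactant at its lowest located minimum, by 0.3 kcal/mol: the two values count as about the same. We write down one more of these comparisons: in electronic energy in the gas phase, the change from B3LYP-D3(BJ)/def2-SVP to M06-2X/6-31G(d)//B3LYP-D3(BJ)/def2-SVP raises the barrier, counted from the reactant at its lowest located minimum, by 6.1 kcal/mol.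

Last come the continuum media: at B3LYP-D3(BJ)/def2-SVP, in electronic energy, a conductor-like polarizable continuum model of acetonitrile in place of the gas phase moves the barrier, counted from the reactant at its lowest located minimum, by 0.6 kcal/mol: the two values count as about the same; at B3LYP-D3(BJ)/def2-SVP, in electronic energy, the SMD (solvation model based on density) continuum model of acetonitrile in place of the gas phase moves the barrier, counted from the reactant at its lowest located minimum, by 0.6 kcal/mol: the two values count as about the same. For the remaining pair, at B3LYP-D3(BJ)/def2-SVP, in electronic energy, a conductor-like polarizable continuum model of toluene in place of the gas phase moves the barrier, counted from the reactant at its lowest located minimum, by 0.3 kcal/mol: the two values count as about the same; at B3LYP-D3(BJ)/def2-SVP, in electronic energy, the SMD (solvation model based on density) continuum model of toluene in place of the gas phase moves the barrier, counted from the reactant at its lowest located minimum, by 0.4 kcal/mol: the two values count as about the same.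

Where does the step lead us? The opening has an 18.7 kcal/mol reaction energy at ωB97M-V/def2-TZVP//B3LYP-D3(BJ)/def2-SVP in the gas phase, in electronic energy, between the reactant and the product, each at its lowest located minimum. The path carries a 24.3 kcal/mol reaction energy at ωB97M-V/def2-TZVP//B3LYP-D3(BJ)/def2-SVP in the gas phase, in electronic energy, between the minima at the two ends of the path. The geometry's own level has an 18.2 kcal/mol reaction energy at B3LYP-D3(BJ)/def2-SVP in the gas phase, in electronic energy, between the minima at the two ends of the path. The blind forecast of 11.0 kcal/mol for the reaction energy in electronic energy between the reactant and the product, each at its lowest located minimum at ωB97M-V/def2-TZVP//B3LYP-D3(BJ)/def2-SVP in the gas phase turned out 7.7 kcal/mol too low.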